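Step to go through, as drawn: `c1ccc([N-:4][N+:7]#[CH:8])cc1.C1COC([C:9]#[N:1])O1>>c1ccc(-[n:4]2[n:7][cH:8][n:1][c:9]2C2OCCO2)cc1`. A phenyl ring sits on N4, which carries the formal negative charge. Next to it stands N7 with the formal positive charge, triple-bonded to C8, and C8 bears one hydrogen. In the other partner, the cyano carbon C9 is attached to the ring carbon between the two oxygens of a five-membered ring, and N1 is the cyano nitrogen, with no substituent. As drawn, from left to right, this step is a 1,3-dipolar cycloaddition of a nitrile imine to a cyano group.

Reading across to the product, two bonds form, C8-N1 and N4-C9. N4, N7, C8, N1 and C9 end up in a five-membered ring, with the phenyl ring on N4 and the oxygen ring on C9. At the saddle point the reacting atoms form a ring of five atoms. The saddle point and the minima on both sides were optimised at B3LYP-D3(BJ)/def2-SVP in the gas phase, and every other level here is a single point on those structures.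

Open questions for later me: what does each change of level do to the barrier, how high is the barrier at each level, and how does it read from the complex of the two partners? Convention for these notes: energies are given in electronic energy at B3LYP-D3(BJ)/def2-SVP in the gas phase and a barrier is counted from the separated molecules, unless something else is named.

Shifts first. Changing the basis set alone, from B3LYP-D3(BJ)/def2-SVP to B3LYP-D3(BJ)/6-31G(d)//B3LYP-D3(BJ)/def2-SVP the barrier, counted from the separated molecules, moves by 0.6 kcal/mol: the two values count as about the same; both barriers are in electronic energy in the gas phase. Changing the functional alone, from B3LYP-D3(BJ)/def2-SVP to PBE0-D3(BJ)/def2-SVP//B3LYP-D3(BJ)/def2-SVP the barrier, counted from the separated molecules, moves by 0.5 kcal/mol: the two values count as about the same; both barriers are in electronic energy in the gas phase. Changing both, from B3LYP-D3(BJ)/def2-SVP to M06-2X/6-311+G(d,p)//B3LYP-D3(BJ)/def2-SVP the barrier, counted from the separated molecules, rises by 4.0 kcal/mol; both barriers are in electronic energy in the gas phase.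

Now the barriers themselves, in that order, with the geometry's own level at the head of the list. The step has a 2.4 kcal/mol barrier above the separated molecules, in electronic energy at B3LYP-D3(BJ)/def2-SVP in the gas phase. The basis-set change brings a 1.8 kcal/mol barrier above the separated molecules, in electronic energy at B3LYP-D3(BJ)/6-31G(d)//B3LYP-D3(BJ)/def2-SVP in the gas phase. The same single point also carries a 9.5 kcal/mol barrier above the complex of the two partners, in electronic energy at B3LYP-D3(BJ)/6-31G(d)//B3LYP-D3(BJ)/def2-SVP in the gas phase. Keep basis-set superposition in mind: with a double-zeta basis, partners that sit close use each other's basis functions, so the complex and the saddle point both come out a few kcal/mol too low relative to the separated molecules. What comes with the change of functional? The calculation gives a 1.9 kcal/mol barrier above the separated molecules, in electronic energy at PBE0-D3(BJ)/def2-SVP//B3LYP-D3(BJ)/def2-SVP in the gas phase. Beside it stands a 9.3 kcal/mol barrier above the complex of the two partners, in electronic energy at PBE0-D3(BJ)/def2-SVP//B3LYP-D3(BJ)/def2-SVP in the gas phase. One level remains on the list. Its single point gives a 6.4 kcal/mol barrier above the separated molecules, in electronic energy at M06-2X/6-311+G(d,p)//B3LYP-D3(BJ)/def2-SVP in the gas phase.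

Now the two ends of the step, with the reaction energies in the same order of levels. The geometry's own level has a reaction energy that comes to -83.8 kcal/mol between the separate, relaxed molecules of the two sides, in electronic energy at B3LYP-D3(BJ)/def2-SVP in the gas phase. Next on the list is a reaction energy that comes to -83.6 kcal/mol between the separate, relaxed molecules of the two sides, in electronic energy at B3LYP-D3(BJ)/6-31G(d)//B3LYP-D3(BJ)/def2-SVP in the gas phase. The change of functional brings a reaction energy that comes to -94.5 kcal/mol between the separate, relaxed molecules of the two sides, in electronic energy at PBE0-D3(BJ)/def2-SVP//B3LYP-D3(BJ)/def2-SVP in the gas phase. Closing the list is a reaction energy that comes to -85.3 kcal/mol between the separate, relaxed molecules of the two sides, in electronic energy at M06-2X/6-311+G(d,p)//B3LYP-D3(BJ)/def2-SVP in the gas phase.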